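Look at what sits on the atoms that will react. The alkene `COC(=O)[C:4](OC(C)=O)=[CH2:2]` carries an ester group and an acetoxy group on C4, while C2 is a bare methylene end. In the six-membered ring `[cH:6]1[cH:3][n:11][n:1][cH:9][n:7]1`, C9 stands between the two nitrogens N1 and N7, and C3 has one nitrogen neighbour, N11, and one carbon neighbour, C6. Here is the whole step as drawn: `[cH:6]1[cH:3][n:11][n:1][cH:9][n:7]1.COC(=O)[C:4](OC(C)=O)=[CH2:2]>>COC(=O)[C@:4]1(OC(C)=O)[C@H:9]2[N:1]=[N:11][C@H:3]([CH:6]=[N:7]2)[CH2:2]1`.

As drawn, from left to right, this step is a Diels-Alder reaction of an azine with an alkene.

Which bonds do you have to watch? Two bonds form, C3-C2 and C9-C4. In the drawing, C2-C4 drops to a single bond, N11-N1 rises to a double bond, and C6-N7 rises to a double bond.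

What should you expect from these structures? One would expect a single concerted event with no intermediate. The forecaster reasoned that C3-C2 would change before C9-C4, because the ester and acetoxy groups on C4 would have to swing past the ring. The forecaster argued that the ring would lose its cyclic electron system while the new bonds were only partly made. It concluded that the transition state should lie centrally. The forecaster thought that the match of an electron-poor ring with a push-pull alkene would lower the barrier, and it reasoned that the groups on C4 and the loss in the ring would raise it.

Now follow the path in the calculation. Throughout, energies are given in electronic energy at B3LYP-D3(BJ)/def2-SVP in the gas phase, unless something else is named, and a barrier is counted from the complex of the two partners. For the bonds, bond orders are Wiberg bond orders in the IAO basis.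

Put your eye on C3-C2 and C9-C4: at 2% of the stretch of the path in which the bonds change the electronic energy at B3LYP-D3(BJ)/def2-SVP in the gas phase is 12.0 kcal/mol above the complex of the two partners, with C3-C2 at 2.55 Å (bond order 0.06), C9-C4 at 2.71 Å (0.04).

Where does the transition state lie? The transition state lies at 50% of the stretch of the path in which the bonds change. The blind forecast that the transition state would be central holds: the two forming bonds have made 43% of their change in bond order at the transition state, on average: by that measure (under 40% early, over 60% late) it is central; where it lies on the way, in per cent of the stretch, is another measure.

How high does that saddle point stand? You get a barrier in electronic energy above the complex of the two partners at ωB97M-V/def2-TZVP//B3LYP-D3(BJ)/def2-SVP in the gas phase that comes to 29.5 kcal/mol. The path itself has a barrier in electronic energy above the complex of the two partners at B3LYP-D3(BJ)/def2-SVP in the gas phase that comes to 27.9 kcal/mol. The blind forecast of 22.0 kcal/mol for the barrier in electronic energy above the complex of the two partners at B3LYP-D3(BJ)/def2-SVP in the gas phase came out 5.9 kcal/mol too low.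

Do C3-C2 and C9-C4 change in step, or one after the other? C3-C2 reaches half of its change at 48% of the stretch of the path in which the bonds change, and C9-C4 reaches half of its change at 65% of that stretch. The blind forecast that C3-C2 would change before C9-C4 along the path has the numbers leaning in its favour: they put C3-C2 ahead, though not by enough on every measure for a firm call. As to the profile as a whole, the forecast that the path would run in one stage holds: the path runs in one stage.

Look again at C3-C2 and C9-C4: at 99% of the stretch of the path in which the bonds change the electronic energy at B3LYP-D3(BJ)/def2-SVP in the gas phase is 7.1 kcal/mol above the complex of the two partners, with C3-C2 at 1.58 Å (bond order 0.93), C9-C4 at 1.70 Å (0.83).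

The point at 99% of that stretch is not the path's end: its energy stands 5.3 kcal/mol above the minimum at the product end of the path. The calculation gives a 1.8 kcal/mol reaction energy in electronic energy between the minima at the two ends of the path at B3LYP-D3(BJ)/def2-SVP in the gas phase. For steps of this kind the more reliable ωB97M-V/def2-TZVP puts the reaction energy about 6 kcal/mol lower than B3LYP-D3(BJ)/def2-SVP does, which would make it about -4 kcal/mol for this step. In electronic energy the step is therefore downhill, not uphill.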